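Start with what sits where. In the nitrile oxide `Br[C:5]#[N+:8][O-:3]` the carbon C5 carries a bromine and is triple-bonded to N8, and N8 carries O3; as drawn, N8 has a formal plus charge and O3 a formal minus. The other partner is a methoxy-substituted cyclohexene, `CO[C:6]1=[CH:1]CCCC1`, a six-membered carbon ring with its one double bond between C6 and C1. C6 carries the methoxy group and a ring methylene, while C1 carries one hydrogen and a ring methylene. So the two alkene carbons differ, one with an oxygen on it and one with a hydrogen, and the two ends of the nitrile oxide differ too, a carbon with bromine at one end and an oxygen at the other. That leaves two ways to pair the ends, and the reaction as drawn is this one: `Br[C:5]#[N+:8][O-:3].CO[C:6]1=[CH:1]CCCC1>>CO[C@:6]12CCCC[C@H:1]1[O:3][N:8]=[C:5]2Br`.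

Read across the arrow. C5 ends up bonded to C6, so the carbon with the bromine joins the carbon with the methoxy group, and O3 ends up on C1, the carbon with the hydrogen. The chain O3, N8, C5, C6, C1 closes on itself, and the new ring is fused to the carbon ring at C6-C1. In the product, C5 still holds its bromine and has a double bond to N8, and the formal charges on N8 and O3 are gone. C6 now holds the methoxy group, C5, C1 and a ring methylene; C1 holds its hydrogen, O3, C6 and a ring methylene. Both are drawn as stereocentres. The two new bonds form in the same step, and at the saddle point the reacting atoms C5, N8, O3, C1 and C6 form a ring of five atoms.

No structure was relaxed in a solvent: each number there rests on single points at the gas-phase geometries and is set against the gas phase; energies are electronic, at B3LYP-D3(BJ)/def2-SVP, the barrier counted from the complex of the two partners; 0.5 kcal/mol or less counts as about the same. For this addition the calculation gives a barrier of 12.9 kcal/mol in the gas phase. The methoxy group stays on C6 on both sides of the arrow. The conductor-like model raises the barrier by 0.8 kcal/mol in acetonitrile and raises it by 0.4 kcal/mol in toluene: the second counts as about the same as in the gas phase. The bromine stays on C5 on both sides of the arrow. SMD raises the barrier by 0.2 kcal/mol in acetonitrile and raises it by 0.2 kcal/mol in toluene: both count as about the same as in the gas phase. The four ring methylene groups come through unchanged. Between the conductor-like model and SMD the barrier differs most for acetonitrile: by 0.6 kcal/mol, SMD's being the lower. By charge is meant the IAO charge. The labelled atoms are C5 with its bromine, N8 and O3 of the nitrile oxide, and C6 and C1 of the alkene; at them C5-C6 and O3-C1 form, C5-N8 drops from triple to double, and C6-C1 drops to a single bond. The labelled atoms bear 0.26 e less charge, whatever its sign, at the transition state than at the reactant end of the path. In every 100 steps computed alike whose labelled atoms bear over 0.10 e less charge, signs aside, at the transition state, acetonitrile in the conductor-like model lowers the barrier in 30, raises it in 35 and leaves it about the same in 35: this step belongs to the 35 with the higher barrier; in SMD acetonitrile leaves this step's barrier about the same.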